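The groups at the reacting atoms can be read straight off the drawing: `CC(C)(C)c1c[n:3][c:9]([N:6]=[N+:8]=[N-:4])s1>>CC(C)(C)c1c[n:3]2[c:9](s1)[n:6][n:8][n:4]2`. The step drawn here, read from left to right, is an azide-tetrazole ring closure.

On the left stands a thiazole ring with an azide chain on C9. C9 is the ring carbon bonded to the ring sulfur and to the ring nitrogen N3, and the chain runs from it through N6 and N8 to the end atom N4. The drawing puts a formal plus charge on N8 and a formal minus charge on N4. N3 carries no substituent: its only neighbours are C9 and a ring carbon that bears one hydrogen. A tert-butyl group sits on the remaining ring carbon, which is bonded to the sulfur. On the right stands a bicycle of two five-membered rings that share N3 and C9: the thiazole ring and a new tetrazole ring made up of N3, C9, N6, N8 and N4. The product is drawn with no formal charges. The drawing has one new bond, N3-N4, which joins the ring nitrogen to the end atom of the chain and closes the tetrazole ring. It shows no bond lost.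

The energies are electronic, in the gas phase; both levels are run on one set of geometries, from B3LYP-D3(BJ)/def2-SVP; a reaction energy is the difference between the reactant and the product, each at its lowest located minimum. For this step the calculation gives a reaction energy of 4.8 kcal/mol at B3LYP-D3(BJ)/def2-SVP and of -2.2 kcal/mol at ωB97M-V/def2-TZVP; the shift is -7.0 kcal/mol; the two levels give the reaction energy opposite signs. For this class (401 counted steps), the same change of level shifts the reaction energy by -5.7 kcal/mol in the median, by -6.2 kcal/mol to -5.1 kcal/mol in eight of ten; this step, one of those counted, lies under that span. Given a further step of the class, the estimate of the reaction energy at ωB97M-V/def2-TZVP is the value at B3LYP-D3(BJ)/def2-SVP less 5.7 kcal/mol, with a margin of 0.6 kcal/mol, as far as that span reaches from the median; the margin is on the shift between the two levels alone, not on how accurate either level is. This step by the rule: 4.8 kcal/mol less 5.7 kcal/mol comes to -0.9 kcal/mol; the value computed at ωB97M-V/def2-TZVP is -2.2 kcal/mol, a gap of 1.3 kcal/mol, outside the margin.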